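Which bonds, named by their atom labels, have to be made and broken in `CC(C)(C(N)=O)[CH:5]([OH:1])[CH3:3]>>[H]/[O+:1]=[C-:5]/C(C)(C)C(N)=O.[CH4:3]`, and what does each reacting atom bear in the products?

This step is classed by the bonds that change in it: a carbon-hydrogen bond forms, a carbon-carbon bond breaks, a carbon-hydrogen bond breaks and a carbon-oxygen single bond becomes a double bond; the other members are steps that start from one molecule, taken from two public data sets and computed anew, that share this pattern. Of a structure only the changing bonds, and which of them have an atom in common, decide on membership; 10 non-hydrogen atoms is the largest member's size.

C3-H5 has to be made, C5-H5 and C5-C3 have to be broken, and C5-O1 rises to a double bond. The reactant is one open-chain molecule, a secondary alcohol that also carries a primary amide group. C5 is the carbon of the alcohol: it bears the hydroxyl oxygen O1, the hydrogen H5, the methyl carbon C3 and a quaternary carbon. That quaternary carbon holds two methyl groups and the carbonyl carbon of the amide group. O1 has a hydrogen of its own, distinct from H5. H5 and C3 are each bonded to C5 in the reactant and to each other in the products: C3, with its three hydrogens and the former H5, is now methane, the second product. In the other product, C5 bears O1 and the quaternary carbon and nothing else, and it carries a formal negative charge. O1, double-bonded to C5, carries a formal positive charge, so this product is neutral overall. At the saddle point, three of the four named atoms form a ring, and the other labelled atom lies outside it.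

B3LYP-D3(BJ)/def2-SVP for energies, geometries and harmonic frequencies alike, an ideal gas at 298.15 K and 1 atm; in this class one molecule passes through the saddle point, and barriers count from the minimum at the reactant end of the path. From electronic to Gibbs free energy a barrier adds three changes: zero-point energy, thermal enthalpy, and entropy times minus the temperature. For this step the calculation gives 85.7 kcal/mol in electronic energy and 79.5 kcal/mol in free energy: its correction is -6.2 kcal/mol. -1.4 kcal/mol is the entropy term by itself: translation and nearly all rotation of the single molecule carry through to the saddle point unchanged. 199 steps of the class are counted: their median correction is -4.2 kcal/mol, and four of five run from -6.1 kcal/mol to -3.2 kcal/mol; this step's correction lies under that range. With only the electronic barrier of a further step in hand: take off 4.2 kcal/mol, keep 1.9 kcal/mol as margin; at least four of five counted steps lay inside. Here: 81.5 kcal/mol with the median correction, 79.5 kcal/mol by the calculation: 2.0 kcal/mol apart, outside the margin.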